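`O=[N+]([O-])c1ccc([C:6]2=[CH:10][C@@:7]3(Cl)[C:5](=O)[O:11][C@@H:4]2[CH:8]=[CH:1]3)cc1>>O=[C:5]=[O:11].O=[N+]([O-])c1ccc(-[c:6]2[cH:4][cH:8][cH:1][c:7](Cl)[cH:10]2)cc1`

`O=[N+]([O-])c1ccc([C:6]2=[CH:10][C@@:7]3(C(F)(F)F)[C:5](=O)[O:11][C@@H:4]2[CH:8]=[CH:1]3)cc1>>O=[C:5]=[O:11].O=[N+]([O-])c1ccc(-[c:6]2[cH:4][cH:8][cH:1][c:7](C(F)(F)F)[cH:10]2)cc1`

The two reactions shown share their class: either one, taken from left to right as drawn, is a retro-Diels-Alder loss of carbon dioxide from the bicyclic adduct of a 2-pyrone and an alkyne.

The chloro member and the trifluoromethyl member each have one molecule on the left-hand side and two on the right-hand side. On the left stands a bicyclic lactone with bridgehead atoms C4 and C7, joined by three bridges: C6 and C10, linked by a double bond; C8 and C1, linked by a double bond; and the ester unit of C5 and O11, with C5 bound to C7 and O11 bound to C4. A nitrophenyl group stands on C6. On the right stand carbon dioxide, made of C5, O11 and the carbonyl oxygen, and a biaryl whose new benzene ring consists of C6, C4, C8, C1, C7 and C10. Two bonds are gone: C7-C5 breaks and C4-O11 breaks. C5-O11 rises to a double bond. C7-C1, C7-C10, C8-C4 and C4-C6, single on the left, gain double-bond character in the benzene ring, and C1-C8 and C10-C6, double on the left, belong to that ring as well. No bond on the right joins two atoms that are unbonded on the left. The one changed group stands on C7: a chlorine atom in the chloro member, a trifluoromethyl group in the trifluoromethyl member. On the left, C7 is one end of the breaking C7-C5 bond, and C4, an end of the other breaking bond, is the opposite bridgehead. On the right, the group stands on the ring carbon C7, opposite C4 and next to C1 and C10.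

Gas phase and electronic energy are common to the four reaction energies; lower means further towards the negative; at 1.0 kcal/mol or less apart, two reaction energies are too close to call; right-hand side less left-hand side, taken between the separate, relaxed molecules of the two sides: that is either member's reaction energy; the four numbers rest on the structures optimised at B3LYP-D3(BJ)/def2-SVP.

Taken at B3LYP/def2-SVP, the reaction energy is -58.1 kcal/mol in the chloro member's case and -55.6 kcal/mol in the trifluoromethyl member's: a difference of 2.5 kcal/mol, and the chloro member lies lower.

The chloro member's reaction energy at B3LYP-D3(BJ)/def2-SVP amounts to -52.0 kcal/mol, the trifluoromethyl member's to -49.2 kcal/mol; the difference comes to 2.8 kcal/mol, and the lower value belongs to the chloro member.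

On paper, the trifluoromethyl member's reaction forwards and the chloro member's backwards add up to an exchange, whose energy is the trifluoromethyl member's reaction energy less the chloro member's.

The chloro member's reaction energy shifts by +6.1 kcal/mol between B3LYP/def2-SVP and B3LYP-D3(BJ)/def2-SVP; the trifluoromethyl member's shifts by +6.4 kcal/mol; with its sign, the difference is +2.5 kcal/mol before and +2.8 kcal/mol after the change, 0.3 kcal/mol apart.

The count for this class covers 329 pairs built from 247 reactions: a pair's difference changes by a median of 0.2 kcal/mol, against 5.8 kcal/mol for a reaction energy alone, both as sizes; in eight pairs out of ten the change is 0.4 kcal/mol or less; of 251 pairs with a lower member at B3LYP/def2-SVP, that member is still the lower at B3LYP-D3(BJ)/def2-SVP in 239, the other one in none, and the call is too close in 12; this pair was itself counted for the class.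

For one more pair from the class, carry the difference at B3LYP/def2-SVP over unchanged; eight times out of ten the difference at B3LYP-D3(BJ)/def2-SVP lies within 0.4 kcal/mol of that; the ranking is kept in 239 of 251 ranked pairs; one reaction energy alone shifts by 5.8 kcal/mol in the median, at least double the 0.2 kcal/mol of a difference; the accuracy of either level is not what these counts test.

In this pair the difference changes by 0.3 kcal/mol, within the rule's 0.4 kcal/mol; the chloro member stays the lower member, at B3LYP/def2-SVP and at B3LYP-D3(BJ)/def2-SVP.

How often such an estimate holds was counted on some computed cases of the class; for further cases it may hold less often.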